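Let us start with what the forecaster could see: the two structures, the bonds that change, the level, the medium and what was asked. It saw no number of the calculation, and we will keep that in mind as we walk through its reasoning at the board. We write the step out in full: `COC(=O)[C:5]#[N+:9][S-:3].COC(=O)[C:7]#[C:6]C(F)(F)F>>COC(=O)[c:5]1[n:9][s:3][c:7](C(=O)OC)[c:6]1C(F)(F)F`. The step drawn here, read from left to right, is a 1,3-dipolar cycloaddition of a nitrile sulfide to an alkyne. Partner A is `COC(=O)[C:5]#[N+:9][S-:3]`, which bears S3, C5 and N9, and partner B is `COC(=O)[C:7]#[C:6]C(F)(F)F`, which bears C6 and C7.

Let us read the drawing slowly. In partner A, C5 bears an ester group and is triple-bonded to N9, which carries the formal positive charge. S3, bonded to N9, carries the formal negative charge. N9 stands between C5 and S3, so partner A offers those two end atoms to the carbons of partner B. In partner B an ester group stands on C7 and a trifluoromethyl group on C6, with a triple bond between these two carbons. Two bonds form, C5-C6 and S3-C7. The product carries a five-membered ring. Walking round that ring we meet S3, C7, C6, C5 and N9, and then S3 again. Both ester groups and the trifluoromethyl group stay on it as substituents. C5-N9 and C6-C7 are drawn triple on the left and are ring bonds on the right.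

What would somebody expect from this drawing alone? The forecaster reasoned that a sulfur-carbon bond would be long even when complete. It expected S3-C7 to stand noticeably wider than C5-C6 at the transition state. The forecaster guessed a separate distance for each of the two bonds. The forecaster judged both partners strongly electron-poor, and it thought this should raise the barrier. It also expected the dipole to be a reactive, high-energy species and the step to be strongly exothermic. It then guessed a figure for the barrier above the complex of the two partners. The forecaster concluded that a strongly exothermic step with both forming bonds still stretched should have an early transition state.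

Now we turn to the calculation. Along the path the bonds change in one stage. For the energies we fix one convention: barriers are counted from the complex of the two partners; unless something else is named they are given in electronic energy, in the gas phase, at ωB97M-V/def2-TZVP//B3LYP-D3(BJ)/def2-SVP. How high is the climb? In the calculation, with the saddle point and the minima on both sides kept as optimised at B3LYP-D3(BJ)/def2-SVP, the barrier in electronic energy above the complex of the two partners in the gas phase comes to 11.4 kcal/mol at B3LYP-D3(BJ)/def2-SVP, 11.1 kcal/mol at B3LYP-D3(BJ)/6-31G(d), 11.1 kcal/mol at B3LYP-D3(BJ)/def2-TZVP, 12.3 kcal/mol at M06-2X/6-31G(d) and 11.5 kcal/mol at ωB97M-V/def2-TZVP. The blind forecast of 13.0 kcal/mol for the barrier in electronic energy above the complex of the two partners at ωB97M-V/def2-TZVP//B3LYP-D3(BJ)/def2-SVP in the gas phase was 1.5 kcal/mol too high, which counts as a hit. For the step as a whole we get a -89.4 kcal/mol reaction energy in electronic energy between the minima at the two ends of the path at ωB97M-V/def2-TZVP//B3LYP-D3(BJ)/def2-SVP in the gas phase.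

How wide is the saddle point? The optimised structure has C5-C6 measuring 2.55 Å at the transition state, and the forecast of 2.25 Å for C5-C6 was 0.30 Å too short. At the sulfur end the same structure has S3-C7 measuring 2.61 Å, and the forecast of 2.45 Å for S3-C7 was 0.16 Å too short. In the finished ring the path arrives at C5-C6 measuring 1.44 Å at the product end of the path and S3-C7 measuring 1.73 Å.

What do the separate partners bring in their frontier orbitals? Partner A offers the HOMO of partner A at -6.5 eV at B3LYP-D3(BJ)/def2-SVP and the LUMO of partner A at -2.4 eV at B3LYP-D3(BJ)/def2-SVP. Partner B offers the HOMO of partner B at -8.4 eV at B3LYP-D3(BJ)/def2-SVP and the LUMO of partner B at -2.1 eV at B3LYP-D3(BJ)/def2-SVP. Across the pair, the gap from the HOMO of partner B to the LUMO of partner A at B3LYP-D3(BJ)/def2-SVP, 6.0 eV, is larger than the gap from the HOMO of partner A to the LUMO of partner B at B3LYP-D3(BJ)/def2-SVP, 4.4 eV.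

What does the saddle point cost in shape? In the computed structure, the electronic distortion energy of partner B at B3LYP-D3(BJ)/def2-SVP in the gas phase, 10.1 kcal/mol, is larger than that of partner A, 8.0 kcal/mol. Against that cost stands an electronic interaction energy of -17.0 kcal/mol between the two distorted partners at the transition state at B3LYP-D3(BJ)/def2-SVP in the gas phase.

Next we want a measure for charge and for bond change: by bond order is meant the Wiberg bond order in the IAO basis, by charge the IAO charge, at B3LYP-D3(BJ)/def2-SVP. Partner A has given up 0.14 e of charge at the transition state, and partner B has taken up 0.14 e of charge at the transition state. At the saddle point the forming bonds carry a bond order of 0.15 for C5-C6 at the transition state and a bond order of 0.22 for S3-C7. The two multiple bonds of the partners stand at a bond order of 2.23 for C5-N9 and a bond order of 2.55 for C6-C7. Counted along the whole path, C5-C6 stands at 12% of its change in bond order, and S3-C7 stands at 18% of its change in bond order. On average the two forming bonds stand at 15% of their change in bond order. The blind forecast that the transition state would be early holds: this is an early transition state.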